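`CC(=O)[C:9]1=[CH:8][C@H:7](C)[C:2](=O)[O:1][CH2:5]1>>CC(=O)[C:9](/[CH:8]=[CH:7]\C)=[CH2:5].O=[C:2]=[O:1]`

`C[C@@H:7]1[CH:8]=[C:9](C(F)(F)F)[CH2:5][O:1][C:2]1=O>>C/[CH:7]=[CH:8]\[C:9](C(F)(F)F)=[CH2:5].O=[C:2]=[O:1]`

Read from left to right, both reactions drawn here are of one class: each is a retro-hetero-Diels-Alder loss of carbon dioxide from a 3,6-dihydro-2-pyranone to a diene.

What stays the same in the acetyl member and the trifluoromethyl member is the skeleton of the reactant: a six-membered cyclic ester with one carbon-carbon double bond. Going round the ring, O1 is bonded to the carbonyl carbon C2, C2 to C7, which bears a methyl group and one hydrogen, C7 to C8, C8 by the double bond to C9, C9 to the methylene carbon C5, and C5 back to O1. In both reactions, C7-C2 breaks and C5-O1 breaks, and no bond forms between atoms that were apart. C7-C8 rises to a double bond, C9-C5 rises to a double bond, O1-C2 rises to a double bond, and C8-C9 drops to a single bond. The one group that is changed stands on C9: an acetyl group in the acetyl member, a trifluoromethyl group in the trifluoromethyl member. C9 carries neither breaking bond; it is directly bonded to C5, an atom of the breaking C5-O1 bond. The products are carbon dioxide, built from C2, its carbonyl oxygen and O1, and an open-chain diene on the carbons C5, C9, C8 and C7, with the methyl group still on C7 and the changed group still on C9.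

The geometries come from B3LYP-D3(BJ)/def2-SVP for both levels; the barriers are told in electronic energy, in the gas phase; a gap is called only where it is larger than 1.0 kcal/mol; the two barriers have one kind of zero: the reactant at its lowest located minimum.

At B3LYP/def2-SVP, the acetyl member has a barrier of 47.0 kcal/mol and the trifluoromethyl member one of 48.2 kcal/mol; between the two lies a gap of 1.2 kcal/mol, the acetyl member being the lower.

For the acetyl member the barrier at B3LYP-D3(BJ)/def2-SVP is 45.8 kcal/mol, for the trifluoromethyl member it is 47.0 kcal/mol: the two lie 1.2 kcal/mol apart, and the acetyl member has the lower barrier.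

With the change of level the acetyl member's barrier moves by -1.2 kcal/mol and the trifluoromethyl member's by -1.2 kcal/mol: taken as the trifluoromethyl member's barrier less the acetyl member's, the gap is +1.2 kcal/mol before the change and after, no move to the tenth.

With 387 pairs of 306 reactions of this class counted, by size, the median move is 0.9 kcal/mol for a barrier and 0.4 kcal/mol for a gap, and eight gaps of ten move by 1.0 kcal/mol or less; 253 of the pairs have a gap that is called at B3LYP/def2-SVP: at B3LYP-D3(BJ)/def2-SVP the order is kept in 236 of these, turned round in none and too close to call in 17; this pair is one of those counted.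

With a further pair of the class in view, the estimate of the gap at B3LYP-D3(BJ)/def2-SVP is the gap at B3LYP/def2-SVP, to within 1.0 kcal/mol in eight cases of ten; the barriers themselves move at least twice as far: 0.9 kcal/mol in the median against 0.4 kcal/mol; how true either level is lies outside these numbers.

Worked on this pair: a move of 0.0 kcal/mol, within the 1.0 kcal/mol that eight of ten keep; the order of the two holds, with the acetyl member the lower at B3LYP/def2-SVP as at B3LYP-D3(BJ)/def2-SVP.

How often such an estimate holds was counted on some computed cases of the class; for further cases it may hold less often.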